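Which bonds have to be made and broken here, and between which labelled atoms? Take the step as drawn: `C/C=[C:3](\C)[C:7]#[N:8]>>C/C=[C:3](\C)[N+:8]#[C-:7]`. The steps classed with this one are steps that start from one molecule, taken from two public data sets and computed anew; they share one pattern of bonds with it: a carbon-nitrogen bond forms and a carbon-carbon bond breaks. Membership goes by the changing bonds and by which of them share an atom, not by what else the molecule bears; the largest member has 10 non-hydrogen atoms.

Now name them for this molecule, and you have two: C3-N8 forms and C3-C7 breaks. Do you see which atom they share? It is C3, and each of the two bonds has it at one end.

Start with the reactant. You are looking at an open-chain nitrile, with the cyano group sitting directly on an alkene carbon. That alkene carbon is C3. What does C3 carry? It has its double bond to the other alkene carbon, which bears a methyl group and a hydrogen. It also has a methyl group of its own, and it has C7, the carbon of the cyano group. C7 is triply bonded to N8, and N8 has no other partner.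

What is new in the product? C3 now holds N8 in the place of C7, and the molecule is an isocyanide. N8 bears C3 and a formal positive charge. C7 is bonded to N8 alone and bears a formal negative charge.

On geometries from B3LYP-D3(BJ)/def2-SVP throughout: electronic energies in the gas phase, with barriers from the minimum at the reactant end of the path. The barrier of this step: 55.2 kcal/mol at M06-2X/def2-TZVP; 54.7 kcal/mol at ωB97M-V/def2-TZVP; the move, -0.5 kcal/mol. For that change the class's median is -0.6 kcal/mol over 297 steps computed alike; eight of ten lie between -1.4 kcal/mol and +2.3 kcal/mol; this step lies inside that span. A median move of -0.6 kcal/mol is less than the scatter around it: the allowance counts for more than the median; what carries over to a next step computed alike is the barrier at M06-2X/def2-TZVP plus the class's median, with an allowance of 2.9 kcal/mol, as an estimate of the barrier at ωB97M-V/def2-TZVP: in the class itself that held for eight of ten or more of the steps. Taken as it is, this step's barrier at M06-2X/def2-TZVP misses the one at ωB97M-V/def2-TZVP by 0.5 kcal/mol; the sum with the median, 54.6 kcal/mol, is 0.1 kcal/mol off, within the allowance. This step is one of the 297 steps counted.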